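`CC(C)(C)[C:9]1=[CH:4][C@H:3]2O[C@@H:8]1[CH:6]=[CH:2]2>>CC(C)(C)[C:9]#[CH:4].o1[cH:3][cH:2][cH:6][cH:8]1`

`F[C:9]1=[CH:4][C@H:3]2O[C@@H:8]1[CH:6]=[CH:2]2>>F[C:9]#[CH:4].o1[cH:3][cH:2][cH:6][cH:8]1`

The pair shown is made of two reactions of a single class: from left to right as drawn, a retro-Diels-Alder loss of an alkyne from a 7-oxanorbornadiene to a furan each time.

The single change between the two structures is the group on C9: a tert-butyl group in the tert-butyl member, a fluorine atom in the fluoro member. On the left-hand side of each reaction stands one bicyclic molecule. Its oxygen bridges C3 and C8, and these two carbons are also linked through C4 and C9, which share a double bond, and through C2 and C6, which share another. Two molecules stand on the right-hand side. One is a furan, the same in both members, whose ring holds the oxygen, C3, C2, C6 and C8. The other is an alkyne made of C9 and C4, with the changed group on C9 and a hydrogen on C4. Bonds C3-C4 and C8-C9 are gone on that side. C9-C4 rises to a triple bond, C3-C2 and C6-C8 rise to double bonds, and C2-C6 drops to a single bond. On the left-hand side the changed group stands on C9, an atom of the lost bond C8-C9, next to C8 and C4. On the right-hand side it stands on C9 at one end of the triple bond, and the furan does not carry it.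

Right-hand side less left-hand side, taken between the separate, relaxed molecules of the two sides: that is either member's reaction energy; the same structures, those optimised at B3LYP-D3(BJ)/def2-SVP, are used at both levels; a difference of 1.0 kcal/mol or less is too close to call; above that, the lower reaction energy is the more negative or less positive one; gas phase and electronic energy are common to the four reaction energies.

The reaction energies at B3LYP-D3(BJ)/def2-SVP are 11.5 kcal/mol (the tert-butyl member) and 23.4 kcal/mol (the fluoro member); the tert-butyl member's reaction energy is the lower of the two, by 11.9 kcal/mol.

At ωB97M-V/def2-TZVP the reaction energy of the tert-butyl member is 13.6 kcal/mol and that of the fluoro member 26.9 kcal/mol: a difference of 13.3 kcal/mol, and the tert-butyl member lies lower.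

The difference, the fluoro member's reaction energy less the tert-butyl member's, is what a formal exchange would cost or give: the fluoro member's reaction forwards together with the tert-butyl member's backwards.

Between B3LYP-D3(BJ)/def2-SVP and ωB97M-V/def2-TZVP the shifts in reaction energy are +2.1 kcal/mol for the tert-butyl member, +3.5 kcal/mol for the fluoro member; the difference between the two changes by 1.4 kcal/mol, from +11.9 kcal/mol to +13.3 kcal/mol.

The count for this class covers 202 pairs built from 157 reactions: one reaction energy shifts by 1.8 kcal/mol and a pair's difference by 0.4 kcal/mol (median sizes); in eight pairs out of ten the difference changes by 1.2 kcal/mol at most; of 108 pairs with a lower member at B3LYP-D3(BJ)/def2-SVP, that member is still the lower at ωB97M-V/def2-TZVP in 98, the other one in none, and the call is too close in 10; this pair is part of that count.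

For a pair of the class that was not counted, the difference at ωB97M-V/def2-TZVP can be put equal to the one at B3LYP-D3(BJ)/def2-SVP, a rule that is off by 1.2 kcal/mol or less eight times out of ten; the lower member stays the lower in 98 of 108 pairs that can be ranked; the 0.4 kcal/mol of a difference compares with 1.8 kcal/mol for a reaction energy on its own: at least double; what is measured is the change of level, not the error of either level.

In this pair the difference changes by 1.4 kcal/mol, outside the rule's 1.2 kcal/mol; the ranking is the same both times: the tert-butyl member lies lower at B3LYP-D3(BJ)/def2-SVP and at ωB97M-V/def2-TZVP.

How often such an estimate holds was counted on some computed cases of the class; for further cases it may hold less often.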